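`CC(=O)[C:1]#[N+:9][O-:6].C[CH:8]=[S:4]`

The ring in which the bonds change is made of five atoms, C1, N9, O6, C8 and S4, and the reaction as drawn is `CC(=O)[C:1]#[N+:9][O-:6].C[CH:8]=[S:4]>>CC(=O)[C:1]1=[N:9][O:6][C@@H:8](C)[S:4]1`.

The step drawn here, read from left to right, is a 1,3-dipolar cycloaddition of a nitrile oxide to a thiocarbonyl group.

The left side has two molecules. The first, `CC(=O)[C:1]#[N+:9][O-:6]`, has a straight run of three atoms, C1, N9 and O6, with a triple bond between C1 and N9, a formal positive charge on N9 and a formal negative charge on O6; C1 bears an acetyl group. The second, `C[CH:8]=[S:4]`, is thioacetaldehyde, with a double bond between C8 and S4 and a methyl group on C8. The right side has one molecule, `CC(=O)[C:1]1=[N:9][O:6][C@@H:8](C)[S:4]1`, a ring with no formal charges. Two bonds form, C1-S4 and O6-C8, and no pair of atoms bonded on the left comes fully apart. C1-N9 drops to a double bond. S4-C8 drops to a single bond. In the product, C8 is a stereocentre, drawn as a single configuration.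

The level is B3LYP-D3(BJ)/def2-SVP in the gas phase, for geometries and harmonic frequencies too; in this class two molecules become one; both reaction energies are taken between the separate, relaxed molecules of the two sides, the reactant side's energy being taken off the product side's; each species counts as an ideal gas at 1 atm, 298.15 K. This step's reaction energy is -44.5 kcal/mol in electronic energy and -27.2 kcal/mol in free energy: a correction of +17.3 kcal/mol. Two molecules end as one, so free motion has turned into vibration: the entropy term alone comes to +14.9 kcal/mol; the rest of the correction, +2.4 kcal/mol, is zero-point energy and thermal enthalpy. Over all 22,021 computed steps in which two molecules become one, whatever their class, none larger than 28 non-hydrogen atoms, the corrections centre on a median of +18.1 kcal/mol, with four in five between +16.1 kcal/mol and +19.7 kcal/mol; where no class is known, add 18.1 kcal/mol to the electronic reaction energy and keep a margin of 2.0 kcal/mol. That margin comes from the classes counted, most of them cycloadditions, and does not hold for every class: many steps that join two molecules add only about 15 kcal/mol. The 71 steps counted for this class have their median correction at +16.5 kcal/mol, and four in five of the corrections lie between +15.3 kcal/mol and +18.0 kcal/mol; the step told here stands inside that range. For a further step of the class: add 16.5 kcal/mol to its electronic reaction energy to obtain the one in free energy; margin 1.5 kcal/mol, that range's farthest reach from its median; a margin here is on the correction alone, not on the reaction energy's own accuracy. Here the rule by the count of molecules yields -26.4 kcal/mol and the calculation -27.2 kcal/mol: a gap of 0.8 kcal/mol, inside that rule's margin of 2.0 kcal/mol. By the class's rule the estimate is -44.5 kcal/mol plus 16.5 kcal/mol, or -28.0 kcal/mol: a gap of 0.8 kcal/mol to the computed -27.2 kcal/mol, inside that rule's margin of 1.5 kcal/mol; on this step neither rule is the closer. On the same geometries the more reliable ωB97M-V/def2-TZVP gives this step an electronic reaction energy of -52.3 kcal/mol.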